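Let us put the reaction on the board, starting with the acetyl member: `CC(=O)[CH:2]=[N+:1]=[N-:6].C[C:5]#[C:3]c1ncco1>>CC(=O)[C@H:2]1[N:1]=[N:6][C:5](C)=[C:3]1c1ncco1`. C2 is the diazo carbon, bonded to N1 and carrying the acetyl group, and N6 is the terminal nitrogen. Facing them is the alkyne C3-C5, with the oxazole ring on C3 and a methyl group on C5. Two bonds form, C2-C3 and N6-C5, and a ring of five atoms closes. Now the other member: `[CH2:2]=[N+:1]=[N-:6].C[C:5]#[C:3]c1ncco1>>C[C:5]1=[C:3](c2ncco2)[CH2:2][N:1]=[N:6]1`. Here a hydrogen stands on C2 in place of the acetyl group, and everything else is drawn alike. The one change sits directly on C2, an atom that forms a new bond.

What would we look for from the structures alone? The forecaster reasoned that the acetyl group would pull electron density out of C2. It reasoned that this would make the diazo reactant a poorer nucleophile toward the alkyne. The forecaster judged that the alkyne would offer no compensating attraction. It expected the acetyl group to add a distortion cost as C2 pyramidalizes. The forecaster expected the hydrogen member to have the clearly lower barrier and guessed a size for the gap.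

Unless something else is named, barriers are counted from the complex of the two partners and given in electronic energy, in the gas phase, at ωB97M-V/def2-TZVP//B3LYP-D3(BJ)/def2-SVP. The blind forecast that the hydrogen member would have the lower barrier holds: the barrier in electronic energy above the complex of the two partners at ωB97M-V/def2-TZVP//B3LYP-D3(BJ)/def2-SVP in the gas phase for the hydrogen member, 17.8 kcal/mol, is lower than that for the acetyl member, 26.2 kcal/mol. Set side by side, the barrier in electronic energy above the complex of the two partners at ωB97M-V/def2-TZVP//B3LYP-D3(BJ)/def2-SVP in the gas phase of the acetyl member lies 8.4 kcal/mol above that of the hydrogen member. As to the size of that gap, the blind forecast of 5.0 kcal/mol for the gap by which the hydrogen member would lie below the other, both barriers taken in electronic energy above the complex of the two partners at ωB97M-V/def2-TZVP//B3LYP-D3(BJ)/def2-SVP in the gas phase, came out 3.4 kcal/mol too small.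

Where does each path end? The acetyl member closes to `CC(=O)[C@H]1N=NC(C)=C1c1ncco1`, the hydrogen member to `CC1=C(c2ncco2)CN=N1`. The reaction energy in electronic energy between the minima at the two ends of the path at ωB97M-V/def2-TZVP//B3LYP-D3(BJ)/def2-SVP in the gas phase for the acetyl member, -42.2 kcal/mol, is higher than that for the hydrogen member, -55.7 kcal/mol.

Now we go back to the transition states. The charges are IAO charges and the bond orders are of Wiberg's kind, in the IAO basis, at B3LYP-D3(BJ)/def2-SVP. The acetyl member's transition state is s-cis: the oxygen of the carbonyl group stands on the same side of its bond to C2 as the double bond C2-N1. The transition state is early in both members. How far have the forming bonds come? The two members are about the same in the mean share of their change in bond order that the two forming bonds have made and the charge on C3, all at the transition state. How evenly do they change? The synchronicity at the transition state of the hydrogen member, 0.84, is smaller than that at the transition state of the acetyl member, 0.93.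

We begin with C2-C3, at the atom that carries the change. The charge on C2 at the transition state of the acetyl member, -0.17 e, is more positive than that at the transition state of the hydrogen member, -0.27 e. Then we turn to N6-C5, the bond that closes the ring, taking its carbon end and then its nitrogen end. The charge on C5 at the transition state of the acetyl member, 0.00 e, is more positive than that at the transition state of the hydrogen member, -0.03 e. The charge on N6 at the transition state of the acetyl member, -0.06 e, is more positive than that at the transition state of the hydrogen member, -0.11 e.

And does the charge on N6 at the transition state go along with the barrier in this pair?

In this pair the lower barrier in electronic energy above the complex of the two partners at ωB97M-V/def2-TZVP//B3LYP-D3(BJ)/def2-SVP in the gas phase goes with the more negative charge on N6 at the transition state.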